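`O[CH2:5][CH:1](O)[CH2:6][OH:8]`

Let's begin with the ring of six reacting atoms at the saddle point, H8, H5, C5, C1, C6 and O8, and with the reaction as drawn: `O[CH2:5][CH:1](O)[CH2:6][OH:8]>>[O:8]=[CH2:6].[H][H].O/[CH:5]=[CH:1]\O`. A hydrogen-hydrogen bond forms, a carbon-carbon bond breaks, a carbon-hydrogen bond breaks, a hydrogen-oxygen bond breaks, a carbon-carbon single bond becomes a double bond and a carbon-oxygen single bond becomes a double bond: this pattern the step shares with the other members of its class, steps that start from one molecule, all from two public data sets, all recomputed at one level. In the steps of one class the same bonds change and the same ones share an atom; the members have at most 8 non-hydrogen atoms.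

What do you have on the left? One molecule, glycerol, a chain of three carbons with a hydroxyl group on each carbon. C1 is the middle carbon: it bears a hydroxyl group and one hydrogen, and it is bonded to both C5 and C6. C5 is an end carbon with a hydroxyl group and two hydrogens, one of them named H5. C6 is the other end carbon, with two hydrogens and the oxygen O8, and O8 carries H8.

Which bonds change? Three bonds break: C5-H5, O8-H8 and C1-C6, the link between the middle carbon and one end. One bond forms: H5-H8 is a new bond between the hydrogen on C5 and the hydrogen on O8. C5-C1 rises to a double bond, and C6-O8 rises to a double bond.

What stands on the right? Three molecules: formaldehyde, in which C6 bears two hydrogens and the doubly bonded O8; a hydrogen molecule; and an enediol in which C5 and C1 each bear one hydroxyl group and one hydrogen, with the two hydroxyl groups drawn on the same side of the double bond.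

Both barriers count from the minimum at the reactant end of the path, at B3LYP-D3(BJ)/def2-SVP, with geometries and harmonic frequencies of that level, as an ideal gas at 298.15 K and 1 atm; in this class one molecule passes through the saddle point. To reach a free energy of activation the electronic barrier is corrected for zero-point energy, for thermal enthalpy and, through minus the temperature times its change, for entropy. In free energy the barrier of this step reads 72.4 kcal/mol, in electronic energy 80.2 kcal/mol: they differ by the correction, -7.8 kcal/mol. By itself the entropy term is -0.4 kcal/mol: on one molecule's way to the saddle point, translation and nearly all rotation stay as they were. Counted over 41 of the class's steps, the correction has a median of -7.5 kcal/mol; the middle four fifths reach from -8.7 kcal/mol to -5.5 kcal/mol; the step told here lies inside that range. On a further step of the class take 7.5 kcal/mol off the electronic barrier and keep a margin of 2.0 kcal/mol: that held in at least four of five counted steps. 80.2 kcal/mol less 7.5 kcal/mol leaves 72.7 kcal/mol; computed: 72.4 kcal/mol; the gap, 0.3 kcal/mol, lies inside the margin. On the same geometries the more reliable ωB97M-V/def2-TZVP gives this step an electronic barrier of 92.0 kcal/mol.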